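In `N#CC[N:8]=[N+:1]=[N-:9].OC[C:2]#[CH:7]>>N#CC[n:8]1[n:1][n:9][c:2](CO)[cH:7]1`, the nitrogen N8 of the azide carries a cyanomethyl group, the alkyne carbon C2 carries a hydroxymethyl group, and the alkyne carbon C7 carries a hydrogen. The step drawn here, read from left to right, is a 1,3-dipolar cycloaddition of an azide to an alkyne.

The azide, `N#CC[N:8]=[N+:1]=[N-:9]`, is azidoacetonitrile: a methylene carbon links the cyano group to the nitrogen chain N8, N1, N9. As drawn, N8 is double-bonded to N1 and N1 is double-bonded to N9; N1 has a formal positive charge, and N9, at the open end of the chain, has a formal negative charge and no substituent. The alkyne, `[CH:7]#[C:2]CO`, is propargyl alcohol: C7 and C2 are joined by a triple bond, and a methylene carbon links C2 to the hydroxyl group. The cyano group and the hydroxyl group each stand one carbon away from the reacting atoms, and neither takes part in the bond changes. Two bonds form, both between the molecules: N8-C7 joins the substituted end of the azide to the hydrogen-bearing alkyne carbon, and N9-C2 joins the unsubstituted end of the azide to the carbon bearing the hydroxymethyl group. Three bonds already present stay in place and go down in bond order: N8-N1, N1-N9 and C7-C2. No bond breaks, and no atom leaves. The product, `N#CC[n:8]1[cH:7][c:2](CO)[n:9][n:1]1`, is a triazole with a new five-membered ring and no formal charges: N8 bears the cyanomethyl group, C2 the hydroxymethyl group, C7 its hydrogen, and N1 and N9 no substituent.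

On geometries from B3LYP-D3(BJ)/def2-SVP throughout: electronic energies in the gas phase, with barriers from the separated molecules. The barrier of this step: 16.2 kcal/mol at B3LYP/def2-SVP; 11.2 kcal/mol at B3LYP-D3(BJ)/def2-SVP; the move, -5.0 kcal/mol. In its class, 131 steps computed alike, the same change comes to -6.6 kcal/mol in the median and to between -8.0 kcal/mol and -5.2 kcal/mol in eight of ten: this step lies over the upper end of that span. For a next step of this class computed alike: add the class's median to the barrier at B3LYP/def2-SVP and allow for 1.4 kcal/mol: in eight of ten or more of these steps the sum lay that near the barrier at B3LYP-D3(BJ)/def2-SVP. This step's own sum, 9.6 kcal/mol, misses its barrier at B3LYP-D3(BJ)/def2-SVP by 1.6 kcal/mol: more than the allowance; with nothing added the two barriers lie 5.0 kcal/mol apart; this step is itself among the 131 steps counted.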